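Let us put on the board what the forecaster could see, and what it could not. It had the drawn reaction, `C[C@H]1[CH2:4][C@H:3]1[CH:8]=[O:6]>>[O+:6]#[C-:8].CC1[CH:4]=[CH:3]1.[H][H]`, the list of changing bonds, the level and the medium. It had no length, no bond order and no energy from the calculation.

We read the drawing ourselves. The reactant `C[C@H]1[CH2:4][C@H:3]1[CH:8]=[O:6]` is a three-membered carbon ring. One ring carbon bears a methyl group, C4 bears the hydrogen H4, and C3 bears the formyl group made of C8, H8 and O6. On the product side we find carbon monoxide `[C-:8]#[O+:6]`, the ring `CC1[CH:4]=[CH:3]1` and dihydrogen `[H][H]`. Going by the drawing, C3-C8 breaks, C8-H8 breaks and C4-H4 breaks, while H4-H8 forms. The ring bond C4-C3 rises to a double bond. The methyl group sits on neither C3 nor C4.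

Now the forecaster's reasoning. The forecaster reasoned that three bonds are given up against one new sigma bond, and that the rest should be repaid only through the new pi bonds of the ring and of carbon monoxide. It thought that a double bond forced into a three-membered ring would be costly, and that the saddle point should carry much of that cost. The forecaster judged the methyl group to be a spectator that would change little. It expected an awkward geometry, since H8 and H4 would have to be brought to each other while C3 and C8 come apart. From all this the forecaster concluded that the barrier should be very high. The forecaster argued that the cost of the product ring would have to be paid before the dihydrogen bond is complete, so the transition state should look like the products, that is, late. For the geometry it expected C4-H4 to be clearly stretched, and it expected H4-H8 to be close to its value in dihydrogen.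

The data set of Grambow, Pattanaik and Green gives the saddle point and the energies at B97-D3/def2-mSVP: electronic energies in the gas phase, each side as the set optimised it, the molecules of a side together as one complex. Ours, at B3LYP-D3(BJ)/def2-SVP on the set's geometries, are the bond orders (Wiberg, IAO basis), the IAO charges and any energy named at that level. The set checked that the motion of the imaginary mode fits the bonds that change, and it reports no path followed down from the saddle point.

We begin with the geometry, at the new bond between the two hydrogens. The optimised saddle point has H4-H8 at 0.80 Å at the transition state, and beside it we write H4-H8 at 0.75 Å in the products' complex. On this distance, the blind forecast of 1.00 Å for H4-H8 at the transition state is 0.20 Å longer than the calculated value.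

Next we take the ring hydrogen. In the drawing H4 sits on C4, and the calculation finds C4-H4 at 1.09 Å in the reactant. At the saddle point the same pair shows C4-H4 at 1.89 Å at the transition state. The forecast of 1.45 Å for C4-H4 is 0.44 Å shorter than the calculated value.

The remaining lengths both involve C8. For the aldehyde hydrogen we note C8-H8 at 1.12 Å in the reactant and C8-H8 at 1.97 Å at the transition state. For the bond that ties the formyl carbon to the ring we note C3-C8 at 1.48 Å in the reactant and C3-C8 at 1.90 Å at the transition state.

How far has each bond come, counted in bond order? On the side of the hydrogens, C8-H8 stands at 85% of its change in bond order, and C4-H4 stands at 84% of its change in bond order. For the new bond, H4-H8 stands at 80% of its change in bond order. The carbon-carbon bond is another matter: C3-C8 stands at 53% of its change in bond order. Set side by side, C4-H4 is further along than C3-C8 at the transition state. The bonds that only change their order have a C8-O6 bond order of 2.28 at the transition state and a C4-C3 bond order of 1.46. Over the whole set, on average the four forming and breaking bonds stand at 75% of their change in bond order. Where that places the saddle point between the two sides: the blind forecast that the transition state would be late holds: this is a late transition state.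

That leaves the energies, three of them. Between the two sides the data set has a reaction energy that comes to 65.7 kcal/mol. Seen from the other direction there is a 21.2 kcal/mol reverse barrier above the products' complex. In the forward direction we write down a barrier above the reactant that comes to 86.9 kcal/mol. Against that number, the blind forecast of 82.0 kcal/mol for the barrier lies 4.9 kcal/mol under the calculated value.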